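`CCC[C:9]([CH:3]=[CH2:7])=[CH2:2].CO/[CH:1]=[CH:6]/C#N`

Six atoms make up the ring in which the bonds change at the saddle point, C7, C3, C9, C2, C6 and C1, and they come from the reaction `CCC[C:9]([CH:3]=[CH2:7])=[CH2:2].CO/[CH:1]=[CH:6]/C#N>>CCC[C:9]1=[CH:3][CH2:7][C@@H:1](OC)[C@H:6](C#N)[CH2:2]1`. The step drawn here, read from left to right, is a Diels-Alder reaction.

I read this the way I read any scheme, starting with the drawing. The diene `[CH2:7]=[CH:3][C:9](=[CH2:2])CCC` carries a propyl chain on C9 and has its two methylene ends at C2 and C7. Its partner `CO/[CH:1]=[CH:6]/C#N` has a methoxy group on C1 and a cyano group on C6. Two bonds form: C7-C1 and C2-C6. C3-C9 rises to a double bond. C7-C3 drops to a single bond, C9-C2 drops to a single bond, and C1-C6 drops to a single bond. The product `CCCC1=CC[C@@H](OC)[C@H](C#N)C1` is a six-membered ring with the methoxy and cyano groups on neighbouring carbons. The transition state of this step is exo.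

When I pick up a computed barrier for a route, I look for the level beside the number. The calculation located the saddle point and the minima on both sides at B3LYP-D3(BJ)/def2-SVP, and every other level here is a single point on those geometries. What happens to the barrier when the energy is taken at another level? By how much, and in which direction? What are the barriers themselves?

For what comes next, unless the sentence names something else, read every energy as electronic energy at B3LYP-D3(BJ)/def2-SVP in the gas phase and every barrier as measured from the separated molecules.

Taking the shifts in turn, going from B3LYP-D3(BJ)/def2-SVP to B3LYP/6-31G(d)//B3LYP-D3(BJ)/def2-SVP, in electronic energy in the gas phase, raises the barrier, counted from the separated molecules, by 9.4 kcal/mol. For the other single point, going from B3LYP-D3(BJ)/def2-SVP to ωB97X-D/6-311+G(d,p)//B3LYP-D3(BJ)/def2-SVP, in electronic energy in the gas phase, raises the barrier, counted from the separated molecules, by 5.3 kcal/mol.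

Turning to the barriers themselves, on the geometries optimised at B3LYP-D3(BJ)/def2-SVP, the saddle point's and those of the minima on both sides, the barrier in electronic energy above the separated molecules in the gas phase comes to 19.8 kcal/mol at B3LYP-D3(BJ)/def2-SVP, 29.2 kcal/mol at B3LYP/6-31G(d) and 25.1 kcal/mol at ωB97X-D/6-311+G(d,p).

Now the whole step, from the starting molecules to the product. The calculation arrives at a reaction energy that comes to -39.4 kcal/mol between the separate, relaxed molecules of the two sides, in electronic energy at B3LYP-D3(BJ)/def2-SVP in the gas phase. The first of the two single points returns a reaction energy that comes to -32.4 kcal/mol between the separate, relaxed molecules of the two sides, in electronic energy at B3LYP/6-31G(d)//B3LYP-D3(BJ)/def2-SVP in the gas phase. The other single point brings a reaction energy that comes to -42.7 kcal/mol between the separate, relaxed molecules of the two sides, in electronic energy at ωB97X-D/6-311+G(d,p)//B3LYP-D3(BJ)/def2-SVP in the gas phase.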